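Which bonds are made and broken in the step `C/C(c1ccco1)=[C:9]1/[CH2:7][C:8](=O)[O:5]1>>CC(c1ccco1)=[C:9]=[CH2:7].O=[C:8]=[O:5]`, and what is each molecule on its two sides?

The step drawn here, read from left to right, is a loss of carbon dioxide from a 4-alkylidene beta-lactone to an allene.

Two bonds have to break, C7-C8 and O5-C9. C7-C9 rises to a double bond, and C8-O5 rises to a double bond. No pair of atoms that is unbonded on the reactant side is bonded on the product side. The reactant `C/C(=[C:9]1/[CH2:7][C:8](=O)[O:5]1)c1ccco1` is one molecule with a four-membered lactone ring. O5 is the ring oxygen, and C8 is the carbonyl carbon of the lactone, with its second oxygen outside the ring. C7 is a methylene carbon lying between C8 and C9. C9 is the ring carbon bonded to O5, and it carries an exocyclic double bond to a carbon that bears a methyl group and a furan ring, joined through the furan carbon next to the furan oxygen. The product side holds two molecules. One is the allene `[CH2:7]=[C:9]=C(C)c1ccco1`, with C9 as its central carbon and C7 as its methylene end. The other is carbon dioxide, `O=[C:8]=[O:5]`, with C8 as its carbon and O5 as one of its two oxygens.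

Everything here is at B3LYP-D3(BJ)/def2-SVP in the gas phase, the geometries and harmonic frequencies too; the class is one in which one molecule becomes two; both reaction energies are taken between the separate, relaxed molecules of the two sides, the reactant side's energy being taken off the product side's; free energies are for ideal gases at 298.15 K, each species at 1 atm. This step's reaction energy: 3.7 kcal/mol in electronic energy, -10.3 kcal/mol in free energy; the correction is -14.0 kcal/mol. One molecule ends as two, so vibration has turned into free motion: the entropy term alone comes to -11.9 kcal/mol; the rest of the correction, -2.1 kcal/mol, is zero-point energy and thermal enthalpy. Across all classes, over 8,144 computed steps in which one molecule becomes two (none larger than 24 non-hydrogen atoms), the median of the corrections is -15.1 kcal/mol and four in five fall between -17.1 kcal/mol and -13.3 kcal/mol; for a similar step of a class not counted here: take 15.1 kcal/mol off its electronic reaction energy; margin 2.0 kcal/mol. That margin comes from the steps counted, most of which lose a small molecule, and does not hold for every class: many steps that split a molecule take off about 18 kcal/mol. In this one class 60 steps are counted: median correction -14.1 kcal/mol, four fifths of them between -14.3 kcal/mol and -13.6 kcal/mol; this step's own correction lies inside that range. With the class known, take 14.1 kcal/mol off a further step's electronic reaction energy to get the one in free energy, with a margin of 0.5 kcal/mol, as far as that range reaches from the median; it is the correction's spread that the margin measures: how accurate the reaction energy is at this level is another matter. The coarser rule, worked on this step, gives -11.4 kcal/mol where the calculation has -10.3 kcal/mol: 1.1 kcal/mol apart, inside the coarser rule's margin of 2.0 kcal/mol. With the class known, 3.7 kcal/mol less 14.1 kcal/mol comes to -10.4 kcal/mol, which leaves 0.1 kcal/mol to the computed -10.3 kcal/mol, inside the class's margin of 0.5 kcal/mol; here the class's rule comes nearer.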